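Student: How high is the barrier when the silyl group passes to the next ring carbon here, and how far does that figure differ from one calculation to another?

Tutor: Take the reaction as drawn, `Fc1cc(F)cc([C:2]2=[CH:3][C@@H:5]([SiH3:7])[CH:8]=[CH:1]2)c1>>Fc1cc(F)cc([C:2]2=[CH:1][C@H:8]([SiH3:7])[CH:5]=[CH:3]2)c1`, and read the groups off it. The ring has five carbon atoms, with double bonds between C2 and C3 and between C8 and C1. C5 is the one ring carbon with four single bonds: it holds a hydrogen, the silyl group and its ring neighbours C3 and C8. Si7 carries three hydrogens and is tied to the ring through C5 alone. C2 carries the aryl group, a phenyl ring with two fluorine atoms, each meta to the link to C2. C1, C3 and C8 each hold one hydrogen. Now read the product. The silyl group stands on C8, the neighbour of C5, and the aryl group is still on C2. At silicon one bond breaks and one bond forms. Both double bonds change their place in the ring: the pairs C2 and C3, C8 and C1 give way to the pairs C1 and C2, C3 and C5. Each side has one stereocentre, C5 in the reactant and C8 in the product. Both carbons stand two bonds from C2, so the connectivity of the product is that of the reactant, and the two structures are mirror images.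

No structure was relaxed in a solvent: each number there rests on single points at the gas-phase geometries and is set against the gas phase; energies are electronic, at B3LYP-D3(BJ)/def2-SVP, the barrier counted from the minimum at the reactant end of the path; 0.5 kcal/mol or less counts as about the same.

The path to ask about is the one that takes Si7 from C5 to C8. Along it the calculation finds a barrier of 14.1 kcal/mol in the gas phase.

The conductor-like model lowers the barrier by 0.3 kcal/mol in acetonitrile and lowers it by 0.1 kcal/mol in toluene: both count as about the same as in the gas phase.

SMD lowers the barrier by 0.2 kcal/mol in acetonitrile and leaves it unchanged to the tenth of a kcal/mol in toluene: both count as about the same as in the gas phase.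

Which of the two continuum models is used, the conductor-like one or SMD, moves the barrier by no more than 0.5 kcal/mol for either solvent.

The charges are IAO charges.

The labelled atoms are the ring carbons C1, C2, C3, C5 and C8 and the silicon Si7: the Si7-C5 bond breaks, the Si7-C8 bond forms, C5-C3 rises to a double bond, C1-C2 rises to a double bond, C8-C1 drops to a single bond and C2-C3 drops to a single bond.

Signs aside, the labelled atoms bear about as much charge at the transition state as at the reactant end of the path.

In every 100 steps computed alike whose labelled atoms bear about as much charge, signs aside, at the transition state, acetonitrile in the conductor-like model lowers the barrier in 51, raises it in 16 and leaves it about the same in 33: this step belongs to the 33 with about the same barrier; in SMD acetonitrile leaves this step's barrier about the same.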